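Two bonds have to be made in `c1csc([C:8]#[N+:6][O-:1])c1.CCOC(=O)[C:2]#[CH:9]>>CCOC(=O)[c:2]1[c:8](-c2cccs2)[n:6][o:1][cH:9]1`: C8-C2 and O1-C9. No bond is drawn as breaking outright, yet the atoms of the dipole and of the triple bond are all bonded differently at the end.

The structures show what must meet what. C8 carries the thiophene ring and is bonded to N6, and N6 is bonded to O1, which holds the formal negative charge. On the other molecule, C2 carries the ester group, and C9 is the end of the triple bond with its hydrogen. The ring of the product holds five atoms: C2, C8, N6, O1 and C9. As drawn, from left to right, this step is a 1,3-dipolar cycloaddition of a nitrile oxide to an alkyne.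

How high is the saddle point between these two ends? A height needs a convention. For every figure that now comes, unless the sentence names something else, read every energy as electronic energy at ωB97M-V/def2-TZVP on geometries from B3LYP-D3(BJ)/def2-SVP in the gas phase and every barrier as measured from the separated molecules. For this saddle point, the calculation arrives at a barrier that comes to 8.2 kcal/mol in electronic energy above the separated molecules at ωB97M-V/def2-TZVP//B3LYP-D3(BJ)/def2-SVP in the gas phase.

Is the pair of separated molecules the sole place to start from? The two partners can also sit together in a complex, the minimum at the reactant end of the path. Seen from there, the same saddle point carries a barrier that comes to 15.4 kcal/mol in electronic energy above the complex of the two partners at ωB97M-V/def2-TZVP//B3LYP-D3(BJ)/def2-SVP in the gas phase.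

How far apart do the two zeros lie at the level of the geometries themselves? Counted from the complex of the two partners the barrier in electronic energy at B3LYP-D3(BJ)/def2-SVP in the gas phase is 9.5 kcal/mol higher than counted from the separated molecules. The depth of the complex is no sharp number here: in a double-zeta basis close partners borrow each other's basis functions, and that lowers both the complex and the transition state by a few kcal/mol against the separated molecules.

What happens to the height when the structures stay fixed and only the method of the energy is exchanged? On the geometries optimised at B3LYP-D3(BJ)/def2-SVP, the saddle point's and those of the minima on both sides, the barrier in electronic energy above the separated molecules in the gas phase comes to 4.5 kcal/mol at B3LYP-D3(BJ)/def2-SVP, 8.2 kcal/mol at M06-2X/6-31G(d), 7.0 kcal/mol at PBE0-D3(BJ)/def2-TZVP, 8.5 kcal/mol at ωB97X-D/def2-SVP and 8.2 kcal/mol at ωB97M-V/def2-TZVP.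

How large is each step away from the level that produced the geometries? Each comparison starts from that same level. Going from B3LYP-D3(BJ)/def2-SVP to M06-2X/6-31G(d)//B3LYP-D3(BJ)/def2-SVP, in electronic energy in the gas phase, raises the barrier, counted from the separated molecules, by 3.7 kcal/mol. In the same way, going from B3LYP-D3(BJ)/def2-SVP to PBE0-D3(BJ)/def2-TZVP//B3LYP-D3(BJ)/def2-SVP, in electronic energy in the gas phase, raises the barrier, counted from the separated molecules, by 2.5 kcal/mol. Likewise, going from B3LYP-D3(BJ)/def2-SVP to ωB97X-D/def2-SVP//B3LYP-D3(BJ)/def2-SVP, in electronic energy in the gas phase, raises the barrier, counted from the separated molecules, by 4.0 kcal/mol.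

Where does the step lead? The path ends in the closed ring of `CCOC(=O)[c:2]1[cH:9][o:1][n:6][c:8]1-c1cccs1`, with the ester group on C2 and the thiophene ring on C8. The step has a reaction energy that comes to -81.3 kcal/mol in electronic energy between the minima at the two ends of the path at ωB97M-V/def2-TZVP//B3LYP-D3(BJ)/def2-SVP in the gas phase. It also has a reaction energy that comes to -75.1 kcal/mol in electronic energy between the minima at the two ends of the path at B3LYP-D3(BJ)/def2-SVP in the gas phase.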